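Reacting atoms as drawn, for later me: the azine `C[c:4]1[n:1][n:11][cH:7][n:3][n:10]1` carries a methyl group on C4 and a hydrogen on C7, and the alkyne `[CH:8]#[C:6]C(C)C` carries an isopropyl group on C6 and a hydrogen on C8. The step as drawn is `C[c:4]1[n:1][n:11][cH:7][n:3][n:10]1.CC(C)[C:6]#[CH:8]>>CC(C)[C:6]1=[CH:8][C@@:4]2(C)[N:1]=[N:11][C@@H:7]1[N:3]=[N:10]2`. The step drawn here, read from left to right, is a Diels-Alder reaction of an azine with an alkyne. The azine is a six-membered ring of four nitrogens and two carbons, running C4, N1, N11, C7, N3, N10 and back to C4, with C4 and C7 opposite each other. N1 and N10 flank C4; N11 and N3 flank C7. The alkyne has its triple bond between C8, the terminal carbon, and C6, the carbon with the isopropyl group. Two bonds form: C4-C8 and C7-C6. C8-C6 is a double bond in the product. In the azine ring, C4-N1, C4-N10, N11-C7 and N3-C7 each drop to a single bond, while N1-N11 and N10-N3 each rise to a double bond. The product is bicyclic: C4 and C7 are bridgeheads joined by one carbon bridge and two nitrogen bridges. C4 now bears the methyl group, C8, N1 and N10; C7 bears its hydrogen, C6, N11 and N3.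

Measured from the separated molecules, the two barriers share one level, B3LYP-D3(BJ)/def2-SVP, which also gave geometries and harmonic frequencies; each gas counts as ideal, 1 atm, 298.15 K; in this class two molecules meet at the saddle point. Zero-point energy, thermal enthalpy and entropy all change on the way up; the first two changes, and minus the temperature times the third, make the electronic barrier a free energy of activation. This step shows 12.7 kcal/mol as electronic barrier and 27.6 kcal/mol in free energy, hence a correction of +14.9 kcal/mol. +14.5 kcal/mol is the entropy term by itself: where two molecules moved and turned freely, one unit does so at the saddle point, and the rest has become vibration. 182 steps counted for the class: a median correction of +14.5 kcal/mol, four in five between +12.5 kcal/mol and +16.4 kcal/mol; this step's correction lies inside that range. The electronic barrier of a further step, raised by 14.5 kcal/mol, estimates the barrier in free energy; the margin, 2.0 kcal/mol, was enough for at least four in five counted steps. Here: 27.2 kcal/mol by the sum, 27.6 kcal/mol by the calculation: 0.4 kcal/mol apart, inside the margin.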